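The problem as it is set. Two molecules, `C=CN=C` and `CNC=O`, swap partners in one step: `C=[N:1][CH:9]=C.C[NH:2][CH:3]=O>>C=[CH:9][NH:2]C.C=[N:1][CH:3]=O`. How high is the barrier, and what kind of transition state is it in position? For the convention, the level is B3LYP-D3/TZVP in the gas phase and the energies are given in electronic energy, unless something else is named; a barrier is counted from the separate reactants, each as the data set optimised it on its own. The energies are the RGD1 data set's own, at B3LYP-D3/TZVP; the set assigned the saddle point to this reaction with a trained classifier and reports no path followed from it at a DFT level; bond orders and charges are ours, at B3LYP-D3(BJ)/def2-SVP on the data set's geometries.

I read the structures. In the azadiene, N1 holds a methylene group by a double bond and the vinyl carbon C9 by a single bond. In the formamide, N2 carries a methyl group and a hydrogen, and it is tied to the carbonyl carbon C3. On the product side C9 sits on N2 and C3 sits on N1. I write down the changes. C9-N1 breaks. N2-C3 breaks. N2-C9 forms. C3-N1 forms. No hydrogen changes its place. The four reacting atoms, two nitrogens and two carbons, make a ring of four atoms at the saddle point.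

What would one guess from that alone? The forecaster reasoned that a swap of two single bonds in a four-membered arrangement has no good orbital match, so it expected a high barrier. It thought that the lone pair on N1 could reach for C3, which it judged the most electrophilic site. The forecaster argued that N2 shares its lone pair with the carbonyl group, so it expected N2 to be the weaker nucleophile. It held that C9 is a poor target for N2, and it expected the N2-C9 gap to be the wider of the two forming contacts. The forecaster pictured both gaps as still wide open at the saddle point.

Now the geometry. The calculation gives a four-membered ring with N2-C9 at 1.66 Å and C3-N1 at 1.59 Å and C9-N1 at 1.63 Å and N2-C3 at 1.65 Å at the transition state. On the new bond to the vinyl carbon, the forecast of 2.05 Å for N2-C9 came out 0.39 Å too long. On the new bond to the carbonyl carbon, the forecast of 1.95 Å for C3-N1 came out 0.36 Å too long. I put the two forming bonds side by side: N2-C9 at the transition state, 1.66 Å, is longer than C3-N1, 1.59 Å.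

Lengths are one thing. I want bond orders too. For these, charges are IAO charges and bond orders are Wiberg bond orders in the IAO basis, at B3LYP-D3(BJ)/def2-SVP on the data set's geometries. For the forming pair the calculation says that the bond order of N2-C9 at the transition state, 0.69, and that of C3-N1, 0.71, are about the same. For the breaking pair, the bond order of C9-N1 at the transition state, 0.68, and that of N2-C3, 0.67, are about the same. How far has each forming bond come? On that question, at the transition state, C3-N1 and N2-C9 are about equally far along. Over all four bonds, on average the four forming and breaking bonds stand at 51% of their change in bond order at the transition state. The calculation also gives a synchronicity of 0.89 at the transition state. That answers the question of position: this is a central transition state.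

Now the height. The calculation gives a barrier of 68.7 kcal/mol in electronic energy at B3LYP-D3/TZVP in the gas phase (above the separate reactants, each as the data set optimised it on its own). On that number, the blind forecast of 48.0 kcal/mol for the barrier in electronic energy at B3LYP-D3/TZVP in the gas phase (above the separate reactants, each as the data set optimised it on its own) came out 20.7 kcal/mol too low.

I check the other side as well. Between the two sides the calculation gives a reaction energy of 12.8 kcal/mol in electronic energy at B3LYP-D3/TZVP in the gas phase (between the molecules of the two sides, each as the data set optimised it on its own). For the back reaction it gives a reverse barrier of 55.9 kcal/mol in electronic energy at B3LYP-D3/TZVP in the gas phase (above the separate products, each as the data set optimised it on its own).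

I commit.

The answer: a barrier of 68.7 kcal/mol in electronic energy at B3LYP-D3/TZVP in the gas phase (above the separate reactants, each as the data set optimised it on its own); a central transition state.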